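We start with nothing on the board but the structures: `C[C:7]1=[CH:9][CH:4]=[CH:6]CC1.CC(=O)[C:2]#[C:1]C(F)(F)F>>CC(=O)[C:2]1=[C:1](C(F)(F)F)[C@@:7]2(C)CC[C@@H:6]1[CH:4]=[CH:9]2`. The forecaster reasoned that the six-membered ring of the left-hand molecule would already hold its diene in the shape the addition needs, with no conformational penalty to pay. It reasoned that the acetyl group on C2 and the trifluoromethyl group on C1 would pull electron density out of the triple bond. The methyl group on C7 was thought to push electron density into the diene and to enlarge the reactivity at the far terminus, C6. The forecaster concluded that C6, as the more nucleophilic end, should meet C2 next to the carbonyl and that the C6-C2 bond should be the shorter one at the transition state. C7 would have to become a quaternary carbon, and the forecaster expected it to stay at a longer distance from C1, a carbon that would also carry the trifluoromethyl group. The forecaster assumed that an alkyne would give a somewhat more open transition state than an alkene. It reasoned that a diene prepared in shape and an electron-poor alkyne should ease the electronic barrier, but it reasoned too that bringing two molecules together would cost entropy and should add to the barrier in free energy. The forecaster judged that turning a triple bond and a diene into two new sigma bonds would supply a large driving force, and it concluded that the transition state should be early.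

Now we turn to the calculation. The step drawn here, read from left to right, is a Diels-Alder reaction with an alkyne as the dienophile. Turning an acyl group about its bond to the alkyne carbon can give more than one saddle point, and this record holds one, so its barrier is not shown to be the lowest; in a check of twelve reactions of ester and ketone alkynes (b3lyp-d3bj with def2-svp, three starts each, one group turned) two or three were found, the next about as high as the lowest on ten. Partner A is `C[C:7]1=[CH:9][CH:4]=[CH:6]CC1`, which bears C4, C6, C7 and C9, and partner B is `CC(=O)[C:2]#[C:1]C(F)(F)F`, which bears C1 and C2. Reading the drawing once more, C7-C1 and C6-C2 are the new bonds, C9-C4 gains double-bond character, and C7-C9 and C4-C6 drop to single bonds. C7 keeps its methyl group and becomes a quaternary carbon in the product, and the triple bond between C1 and C2 is a double bond there.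

We walk to the saddle point and ask for the distances. Take the bond at the methyl-bearing carbon: the optimised structure has a C7-C1 distance of 2.27 Å at the transition state, against a C7-C1 distance of 1.54 Å at the product end of the path. The blind forecast of 2.45 Å for C7-C1 at the transition state was 0.18 Å too long. At the other terminus of the diene the saddle point shows a C6-C2 distance of 2.39 Å, against a C6-C2 distance of 1.52 Å at the product end of the path. The blind forecast of 2.16 Å for C6-C2 at the transition state was 0.23 Å too short.

Now we ask how far the bonds have come, and we fix our yardstick: the charges are IAO charges and the bond orders are of Wiberg's kind, in the IAO basis, at B3LYP-D3(BJ)/def2-SVP. The two new bonds stand at C7-C1 with a bond order of 0.29 at the transition state and C6-C2 with a bond order of 0.22. Inside the old diene we see C7-C9 with a bond order of 1.46 and C4-C6 with a bond order of 1.55. The middle of that diene shows C9-C4 with a bond order of 1.33, and the alkyne carbons show C1-C2 with a bond order of 2.37. C7-C1 has made 30% of its change in bond order, and C6-C2 has made 22% of its change in bond order. Along the path, the path has a single stage. The two forming bonds have made 26% of their change in bond order on average at the transition state, and the blind forecast that the transition state would be early holds: the saddle point is early.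

Now the energies, under one convention: unless something else is named, barriers are counted from the separated molecules and given in free energy (low modes after Grimme, 1 M), in the gas phase, at ωB97M-V/def2-TZVP//B3LYP-D3(BJ)/def2-SVP. Between the two molecules, the gap from the HOMO of partner B to the LUMO of partner A at B3LYP-D3(BJ)/def2-SVP, 7.3 eV, is larger than the gap from the HOMO of partner A to the LUMO of partner B at B3LYP-D3(BJ)/def2-SVP, 3.2 eV. The 15.5 kcal/mol of electronic energy to distort partner A, the 14.1 kcal/mol of electronic energy to distort partner B and the electronic interaction energy of -24.6 kcal/mol between them add up to the barrier of 5.0 kcal/mol in electronic energy above the separated molecules at B3LYP-D3(BJ)/def2-SVP in the gas phase. Across the whole step we reach a reaction energy of -39.3 kcal/mol in free energy (low modes after Grimme, 1 M) between the separate, relaxed molecules of the two sides at ωB97M-V/def2-TZVP//B3LYP-D3(BJ)/def2-SVP in the gas phase. The height of the saddle point comes out as a 27.3 kcal/mol barrier in free energy (low modes after Grimme, 1 M) above the separated molecules at ωB97M-V/def2-TZVP//B3LYP-D3(BJ)/def2-SVP in the gas phase. The blind forecast of 26.0 kcal/mol for the barrier in free energy (low modes after Grimme, 1 M) above the separated molecules at ωB97M-V/def2-TZVP//B3LYP-D3(BJ)/def2-SVP in the gas phase was 1.3 kcal/mol too low, which counts as a hit.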